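`CC[C:5](C)=[N+:7]=[N-:4].C[C:2]#[C:6]C=O`

How far along its path does the saddle point of this step lie, and where does that place the step among others of its class?

The ring of atoms in which the bonds change holds five atoms at the saddle point, C5, N7, N4, C2 and C6, and they come from the two partners of the reaction `CC[C:5](C)=[N+:7]=[N-:4].C[C:2]#[C:6]C=O>>CC[C@:5]1(C)[N:7]=[N:4][C:2](C)=[C:6]1C=O`. Three of them, C5, N7 and N4, belong to `CC[C:5](C)=[N+:7]=[N-:4]`, and the other two, C2 and C6, belong to `C[C:2]#[C:6]C=O`. As drawn, from left to right, this step is a 1,3-dipolar cycloaddition of a diazo compound to an alkyne.

The diazo compound is a chain of three reacting atoms. C5 is doubly bonded to N7, which carries the formal positive charge, and N7 is doubly bonded to N4, which carries the formal negative charge. C5 bears a methyl group and an ethyl group and has no hydrogen. The alkyne has its triple bond between C2 and C6. C2 bears a methyl group. C6 bears the aldehyde group, whose carbonyl carbon is bonded directly to C6, and neither alkyne carbon has a hydrogen.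

Two bonds form. C5-C6 forms between the diazo carbon and the alkyne carbon that bears the aldehyde group. N4-C2 forms between the terminal nitrogen and the alkyne carbon that bears the methyl group. C5-N7 drops to a single bond, and C6-C2 drops to a double bond. N7 and N4 are joined by a double bond in the drawn structures on both sides. No bond breaks as drawn, and the formal charges are gone in the product `CC[C@:5]1(C)[N:7]=[N:4][C:2](C)=[C:6]1C=O`. There the atoms run in the sequence C5, N7, N4, C2, C6 and back to C5, closing a ring. C5 now carries four different groups, namely the methyl group, the ethyl group, N7 and C6, and it is drawn as a stereocentre. The methyl group stays on C2 and the aldehyde group stays on C6, and the aldehyde group itself has no bond on the list of changes.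

At B3LYP-D3(BJ)/def2-SVP in the gas phase: electronic energies, counted from the complex of the two partners; a bond's progress is the share made of its change in Wiberg bond order between the path's two ends.

12.1 kcal/mol is the barrier, -52.3 kcal/mol the reaction energy.

The saddle point in numbers: C5-C6 2.30 Å (bond order 0.26) and N4-C2 2.37 Å (bond order 0.22).

On the mean the two forming bonds have come 23% of their way at the saddle point; the 233 steps of its class computed alike show a median of 27%, eight of ten between 23% and 30%: this step lies at the lower edge of that span, within a point of its end.

Halved at the median of their reaction energies, -44.0 kcal/mol, these steps show a median of 25% at the saddle points of the more downhill half and of 28% in the other half: in this class the bonds have come less far at the saddle points of the more downhill steps; this step is of the more downhill half.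

Its class beside two others computed alike, in the order of their median reaction energies; each gives that median and the median of how far the bonds have come at the saddle points: this step's own class, 233 steps: -44.0 kcal/mol, 27%; 195 steps of the kind a rearrangement of an isocyanide to a nitrile: -19.3 kcal/mol, 61%; 408 steps of the kind a cheletropic loss of sulfur dioxide from a 3-sulfolene to a diene: +1.1 kcal/mol, 54%.

Eight of ten or more of the steps of this step's class keep within 4 points of its median; allow for as much on a next step of the class; less far the more downhill that next step is. At the more reliable ωB97M-V/def2-TZVP the median reaction energy for the cheletropic loss of sulfur dioxide from a 3-sulfolene to a diene would be about +14 kcal/mol in place of +1.1 kcal/mol.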